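`CS[CH:5]=[C:4]=O.CC(C)[CH:6]=[O:9]>>CS[C@@H:5]1[C:4](=O)[O:9][C@H:6]1C(C)C`

`O=[C:4]=[CH:5]F.CC(C)[CH:6]=[O:9]>>CC(C)[C@H:6]1[C@H:5](F)[C:4](=O)[O:9]1`

Each of the two reactions drawn here, read from left to right, is a [2+2] cycloaddition of a ketene with a carbonyl compound to a beta-lactone.

Common to both members, the methylthio member and the fluoro member, is the aldehyde partner: its carbonyl carbon C6 carries a hydrogen and an isopropyl group and is double-bonded to O9. Also common is the ketene core, in which the central carbon C4 is double-bonded to C5 and to an oxygen that stays outside the new ring. Two bonds form in each reaction: C5-C6, between the terminal ketene carbon and the aldehyde carbon, and C4-O9, between the central ketene carbon and the aldehyde oxygen. C5-C4 drops to a single bond, and C6-O9 drops to a single bond. The one change between the members is the group on C5, which also carries a hydrogen: a methylthio group, bound through sulfur, in the methylthio member, and a fluorine atom in the fluoro member. This group stands directly on an atom that gains a bond. Each product is a beta-lactone, a four-membered ring of three carbons and one oxygen. In it, C4 is the carbonyl carbon of the ester, bound to the ring oxygen O9; C6 bears the isopropyl group, and C5 bears the methylthio group or the fluorine atom.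

Which barrier is the lower is said only for gaps over 1.0 kcal/mol; no structure is optimised anew for either level: the geometries are those of B3LYP-D3(BJ)/def2-SVP; either member's barrier starts from the separated molecules; every barrier below is an electronic energy in the gas phase.

The barriers at B3LYP/def2-SVP are 20.8 kcal/mol for the methylthio member and 12.1 kcal/mol for the fluoro member; the gap is 8.7 kcal/mol, and the lower barrier is the fluoro member's.

For the methylthio member the barrier at B3LYP-D3(BJ)/def2-SVP is 15.0 kcal/mol, for the fluoro member it is 8.0 kcal/mol: the fluoro member has the lower barrier, by 7.0 kcal/mol.

From B3LYP/def2-SVP to B3LYP-D3(BJ)/def2-SVP the methylthio member's barrier moves by -5.8 kcal/mol and the fluoro member's by -4.1 kcal/mol; taken as the fluoro member's barrier less the methylthio member's, the gap is -8.7 kcal/mol at B3LYP/def2-SVP and -7.0 kcal/mol at B3LYP-D3(BJ)/def2-SVP, a move of 1.7 kcal/mol.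

With 461 pairs of 357 reactions of this class counted, barriers move by 5.6 kcal/mol in the median, gaps by 0.7 kcal/mol, each taken without its sign; in eight of ten pairs the gap moves by 1.4 kcal/mol at most; among the 356 pairs with a called gap at B3LYP/def2-SVP the order is the same at B3LYP-D3(BJ)/def2-SVP for 318, the other way round for 1 and too close to call for 37; the count takes in this pair too.

Where a further pair of the class comes in, the gap at B3LYP/def2-SVP stands for the gap at B3LYP-D3(BJ)/def2-SVP, give or take 1.4 kcal/mol in eight cases of ten; the barriers themselves move at least twice as far: 5.6 kcal/mol in the median against 0.7 kcal/mol; these numbers leave aside how near either level comes to the truth.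

Worked on this pair: a move of 1.7 kcal/mol, beyond the allowance of 1.4 kcal/mol; and the order stands: the lower barrier is the fluoro member's at B3LYP/def2-SVP and at B3LYP-D3(BJ)/def2-SVP.

How often such an estimate holds was counted on some computed cases of the class; for further cases it may hold less often.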